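`C/[C:5](=[CH:4]/[C:9](c1ccccc1Cl)=[O:3])[O:2][CH:7]=O`

I read the drawing before anything else. C5 carries a methyl group and the oxygen O2. The formyl carbon C7 sits on O2. C9 carries a phenyl ring with a chlorine in the ortho position, and it also carries the carbonyl oxygen O3. C4 stands between C5 and C9 and bears one hydrogen.

Here is the step as drawn: `C/[C:5](=[CH:4]/[C:9](c1ccccc1Cl)=[O:3])[O:2][CH:7]=O>>C[C:5](/[CH:4]=[C:9](/c1ccccc1Cl)[O:3][CH:7]=O)=[O:2]`.

As drawn, from left to right, this step is a 1,5-shift of an acyl group between the two oxygens of an enol ester of a 1,3-dicarbonyl compound.

I commit to the bookkeeping. O3-C7 forms and O2-C7 breaks. C5-O2 rises to a double bond, and C9-C4 rises to a double bond. O3-C9 drops to a single bond, and C4-C5 drops to a single bond.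

The forecaster pictured C7 bridged between O2 and O3. It reasoned that the ester would have to twist out of conjugation as the ring closed, and that this twist would cost energy. The forecaster judged that the shift would be feasible but not fast.

The forecaster also compared the two ends. It reasoned that the ortho chlorine would twist the ring and weaken its conjugation with the ketone carbonyl in the reactant. It thought that the ring would be twisted again in the product. The forecaster reasoned that the lost conjugation of the ring with the carbonyl would be roughly balanced by a better conjugated methyl ketone. It expected the two isomers to lie close in energy, with the product slightly favoured.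

Now I want the height of the barrier. One convention comes first: unless something else is named, an energy here is an electronic energy at ωB97M-V/def2-TZVP on geometries from B3LYP-D3(BJ)/def2-SVP in the gas phase, and a barrier is counted from the reactant at its lowest located minimum. The calculation gives a barrier in electronic energy above the reactant at its lowest located minimum at ωB97M-V/def2-TZVP//B3LYP-D3(BJ)/def2-SVP in the gas phase that comes to 12.1 kcal/mol.

The blind forecast of 28.0 kcal/mol for the barrier in electronic energy above the reactant at its lowest located minimum at ωB97M-V/def2-TZVP//B3LYP-D3(BJ)/def2-SVP in the gas phase lies 15.9 kcal/mol over the calculated value.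

I take that barrier as my anchor and go through the kinds of energy. First comes a barrier in electronic energy with zero-point energy above the reactant at its lowest located minimum at ωB97M-V/def2-TZVP//B3LYP-D3(BJ)/def2-SVP in the gas phase that comes to 11.9 kcal/mol.

The enthalpy of activation is the difference in enthalpy between the saddle point and the reactant. For this step I reach a barrier in enthalpy above the reactant at its lowest located minimum at ωB97M-V/def2-TZVP//B3LYP-D3(BJ)/def2-SVP in the gas phase that comes to 11.2 kcal/mol.

Next I have a barrier in free energy (harmonic, 1 atm) above the reactant at its lowest located minimum at ωB97M-V/def2-TZVP//B3LYP-D3(BJ)/def2-SVP in the gas phase that comes to 13.1 kcal/mol. The low modes get their own treatment in a barrier in free energy (low modes after Grimme, 1 atm) above the reactant at its lowest located minimum at ωB97M-V/def2-TZVP//B3LYP-D3(BJ)/def2-SVP in the gas phase that comes to 12.6 kcal/mol. The standard state comes next, with a barrier in free energy (harmonic, 1 M) above the reactant at its lowest located minimum at ωB97M-V/def2-TZVP//B3LYP-D3(BJ)/def2-SVP in the gas phase that comes to 13.1 kcal/mol. Its partner is a barrier in free energy (low modes after Grimme, 1 M) above the reactant at its lowest located minimum at ωB97M-V/def2-TZVP//B3LYP-D3(BJ)/def2-SVP in the gas phase that comes to 12.6 kcal/mol.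

I keep the geometries now and change the method. Keeping the structures of the saddle point and of the minima on both sides as B3LYP-D3(BJ)/def2-SVP gave them, the barrier in electronic energy above the reactant at its lowest located minimum in the gas phase is 10.5 kcal/mol at B3LYP-D3(BJ)/def2-SVP, 13.9 kcal/mol at M06-2X/6-31G(d), 12.7 kcal/mol at ωB97X-D/def2-SVP, 12.4 kcal/mol at ωB97X-D/def2-TZVP and 12.1 kcal/mol at ωB97M-V/def2-TZVP.

I take the shifts one at a time. For the first method, going from B3LYP-D3(BJ)/def2-SVP to M06-2X/6-31G(d)//B3LYP-D3(BJ)/def2-SVP, in electronic energy in the gas phase, raises the barrier, counted from the reactant at its lowest located minimum, by 3.4 kcal/mol. Then going from B3LYP-D3(BJ)/def2-SVP to ωB97X-D/def2-SVP//B3LYP-D3(BJ)/def2-SVP, in electronic energy in the gas phase, raises the barrier, counted from the reactant at its lowest located minimum, by 2.2 kcal/mol. Then going from B3LYP-D3(BJ)/def2-SVP to ωB97X-D/def2-TZVP//B3LYP-D3(BJ)/def2-SVP, in electronic energy in the gas phase, raises the barrier, counted from the reactant at its lowest located minimum, by 1.9 kcal/mol.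

Solvent comes last among the settings. Going from the gas phase to a conductor-like polarizable continuum model of acetonitrile at B3LYP-D3(BJ)/def2-SVP, in electronic energy, moves the barrier, counted from the reactant at its lowest located minimum, by 0.0 kcal/mol, which counts as about the same, and going from the gas phase to the SMD (solvation model based on density) continuum model of acetonitrile at B3LYP-D3(BJ)/def2-SVP, in electronic energy, moves the barrier, counted from the reactant at its lowest located minimum, by 0.3 kcal/mol, which counts as about the same. Then going from the gas phase to a conductor-like polarizable continuum model of toluene at B3LYP-D3(BJ)/def2-SVP, in electronic energy, moves the barrier, counted from the reactant at its lowest located minimum, by 0.0 kcal/mol, which counts as about the same, and going from the gas phase to the SMD (solvation model based on density) continuum model of toluene at B3LYP-D3(BJ)/def2-SVP, in electronic energy, moves the barrier, counted from the reactant at its lowest located minimum, by 0.4 kcal/mol, which counts as about the same.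

Where does the step lead? The path ends with a reaction energy of 0.4 kcal/mol in electronic energy between the minima at the two ends of the path at ωB97M-V/def2-TZVP//B3LYP-D3(BJ)/def2-SVP in the gas phase. I also note a reaction energy of 0.4 kcal/mol in electronic energy between the separate, relaxed molecules of the two sides at ωB97M-V/def2-TZVP//B3LYP-D3(BJ)/def2-SVP in the gas phase. I also have a reaction energy of 0.3 kcal/mol in electronic energy between the minima at the two ends of the path at B3LYP-D3(BJ)/def2-SVP in the gas phase.

The blind forecast of -1.0 kcal/mol for the reaction energy in electronic energy between the separate, relaxed molecules of the two sides at ωB97M-V/def2-TZVP//B3LYP-D3(BJ)/def2-SVP in the gas phase lies 1.4 kcal/mol under the calculated value and counts as a hit.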